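In `CO[c:5]1[cH:3][cH:6]o[cH:7]1.C[C:9]([N+](=O)[O-])=[CH2:2]>>CO[C:5]1=[CH:3][C@@H:6]2O[C@H:7]1[CH2:2][C@:9]2(C)[N+](=O)[O-]` the bonds to be made are C6-C9 and C7-C2, and C9-C2 drops to a single bond.

The step drawn here, read from left to right, is a Diels-Alder reaction.

Which molecule brings which atoms? The first partner, `CO[c:5]1[cH:3][cH:6]o[cH:7]1`, is a furan: a five-membered ring of four carbons and one oxygen. C6 and C7 are the two carbons bonded to the ring oxygen, and each bears one hydrogen. C5 lies next to C7 and bears a methoxy group; C3 lies between C5 and C6 and bears one hydrogen. The second partner, `[CH2:2]=[C:9](C)[N+](=O)[O-]`, is a propene with a nitro group. C9 bears that nitro group and a methyl group, and C2 is its methylene end.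

What becomes of the furan's double bonds? C6-C3 and C5-C7 drop to single bonds, and C3-C5 rises to a double bond.

What is new in `CO[C:5]1=[CH:3][C@@H:6]2O[C@H:7]1[CH2:2][C@:9]2(C)[N+](=O)[O-]`? The two new bonds close a six-membered carbon ring, and the oxygen now bridges C6 and C7 across it. C9 now bears four carbon and nitrogen substituents: C6, C2, the methyl group and the nitro group.

What shape does the transition state take? There the reacting atoms form a ring of six atoms, and the shape is endo, with the nitro group as reference.

Measured from the separated molecules, the two barriers share one level, B3LYP-D3(BJ)/def2-SVP in the gas phase, which also gave geometries and harmonic frequencies; in this class two molecules meet at the saddle point. The zero-point energy is the vibrational energy left at absolute zero; the saddle point's share less the starting point's is added to the electronic barrier. A correction of +1.5 kcal/mol leads from this step's barrier of 3.5 kcal/mol in electronic energy to 5.0 kcal/mol with zero-point energy. +1.7 kcal/mol is the median correction over 3,922 of the class's steps, and +1.3 kcal/mol to +2.1 kcal/mol holds four in five of them; the step told here lies inside that range. The rule to carry over: electronic barrier plus 1.7 kcal/mol gives the barrier with zero-point energy, within 0.4 kcal/mol for at least four in five counted steps. The rule's answer for this step is 5.2 kcal/mol, the calculated barrier 5.0 kcal/mol; they part by 0.2 kcal/mol: inside the margin.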